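Ring atoms and what sits on them, straight off the drawing of `C[N:4]1[C:7](=[O:9])[C:3](=[O:6])[C:1](C(=O)C(F)(F)F)=[C:5]1C(F)(F)F`: N4 carries a methyl group, C5 a trifluoromethyl group and C1 a trifluoroacetyl group, while C7 and C3 each carry a carbonyl oxygen, O9 on C7 and O6 on C3. The whole step as drawn is `C[N:4]1[C:7](=[O:9])[C:3](=[O:6])[C:1](C(=O)C(F)(F)F)=[C:5]1C(F)(F)F>>C/[N:4]=[C:5](\C(F)(F)F)[C:1](C(=O)C(F)(F)F)=[C:3]=[O:6].[C-:7]#[O+:9]`. The step drawn here, read from left to right, is a loss of carbon monoxide from a pyrrole-2,3-dione to an imidoylketene.

Ring check for my later self: the reactant has five ring atoms, one nitrogen and four carbons. Walking round from the nitrogen gives N4, C7, C3, C1, C5, and back to N4. C7 and C3 are neighbouring carbonyl carbons, and the ring double bond is C1-C5. C7 is bonded to N4, which makes it an amide-type carbonyl carbon, and C3 is a ketone carbon between C7 and C1. The carbon with the trifluoroacetyl group, C1, is bonded directly to C3. The carbon with the trifluoromethyl group, C5, is bonded directly to N4, the nitrogen with the methyl group.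

Two bonds break, N4-C7 and C7-C3, and both sit on the same carbon. Both are ring bonds, so the ring opens and C7 leaves with O9. No bond forms between atoms that are unbonded in the reactant. C7 ends with O9 as its only neighbour. C7-O9, a double bond in the reactant, is drawn as a triple bond in the small product, with a formal minus charge on C7 and a formal plus charge on O9. That small product is `[C-]#[O+]`.

The open-chain product is `C/[N:4]=[C:5](/[C:1](=[C:3]=[O:6])C(=O)C(F)(F)F)C(F)(F)F`. N4-C5 rises to a double bond, which gives an imine unit with the methyl group on N4 and the trifluoromethyl group on C5. C1-C5 drops to a single bond. C3-C1 rises to a double bond. C3 keeps O6 and has two neighbours left, C1 and O6, which makes it the ketene carbon. C1 keeps its trifluoroacetyl group and now stands between the ketene carbon C3 and the imine carbon C5. The two ring carbonyls thus part ways: one carbon leaves the molecule, the other stays in the chain. The trifluoroacetyl carbonyl is drawn alike on both sides.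

At B3LYP-D3(BJ)/def2-SVP in the gas phase: electronic energies, counted from the minimum at the reactant end of the path; a bond's progress is the share made of its change in Wiberg bond order between the path's two ends. The step has a barrier of 42.3 kcal/mol and a reaction energy of +30.0 kcal/mol. At the saddle point N4-C7 measures 2.13 Å (bond order 0.27) and C7-C3 measures 2.14 Å (bond order 0.32). The 227 steps of its class, computed alike, have a median of 74% for how far the two breaking bonds have come at the saddle point, and eight of ten lie between 71% and 77%; here it is 70% on the mean: this step lies at the lower edge of that span, within a point of its end. Up to a reaction energy of +38.0 kcal/mol, their median, these steps make up the less uphill half, with saddle points at a median of 73%; the other half at 76%: in this class the bonds have come less far at the saddle points of the less uphill steps; this step is of the less uphill half. Three classes computed alike, in the order of their median reaction energies, each with that median and with the median of how far the bonds have come at its saddle points: a 1,3-dipolar cycloaddition of a nitrile sulfide to an alkene, 789 steps: -35.1 kcal/mol, 27%; a six-electron ring closure of a dienylketene to a cyclohexa-2,4-dienone, 176 steps: -29.4 kcal/mol, 26%; this step's class, 227 steps: +38.0 kcal/mol, 74%. A next step of this step's class has 3 points to allow for around the class's median: eight of ten or more of its steps keep within that; less far the less uphill that next step is. With the geometries unchanged, a better level, ωB97M-V/def2-TZVP, gives this step a reaction energy of +20.3 kcal/mol. At ωB97M-V/def2-TZVP the median reaction energy for this step's class would be about +29 kcal/mol in place of +38.0 kcal/mol. At ωB97M-V/def2-TZVP the median reaction energy for the 1,3-dipolar cycloaddition of a nitrile sulfide to an alkene would be about -45 kcal/mol in place of -35.1 kcal/mol.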